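Look at the groups on the atoms that are going to react. `Cl[C:6]#[N+:4][O-:5]` is a nitrile oxide: C6 carries a chlorine atom and a triple bond to N4, and N4 carries O5. N4 bears a formal plus charge and O5 a formal minus charge.

What about the other partner? `C[Si](C)(C)/[CH:3]=[CH:7]\C` has a double bond between C3 and C7. C3 carries the trimethylsilyl group and one hydrogen; C7 carries a methyl group and one hydrogen. So each carbon of that double bond has one substituent, and the two substituents differ: silicon on one end, carbon on the other.

Now put the two partners side by side, as the step draws them: `Cl[C:6]#[N+:4][O-:5].C[Si](C)(C)/[CH:3]=[CH:7]\C>>C[Si](C)(C)[C@H:3]1[O:5][N:4]=[C:6](Cl)[C@H:7]1C`.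

What do you look for on the right-hand side? Follow the labels. O5 is now bonded to C3, and C6 is now bonded to C7. That gives you the two new bonds: O5-C3 forms and C6-C7 forms, in the same step. Which end goes where? The oxygen end of the nitrile oxide lands on the carbon bearing silicon, and the carbon end, with its chlorine, lands on the carbon bearing the methyl group.

What happens to the multiple bonds? C7-C3 drops to a single bond, and C6-N4, triple on the left, is a double bond on the right. Nothing leaves: the chlorine stays on C6, the trimethylsilyl group on C3 and the methyl group on C7.

The product `C[C@@H:7]1[C:6](Cl)=[N:4][O:5][C@@H:3]1[Si](C)(C)C` holds a ring of five atoms, running C3, O5, N4, C6, C7 and back to C3, and it carries no formal charges. At the transition state the reacting atoms form a ring of five atoms. How high is the barrier on the way there?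

No structure was relaxed in a solvent: each number there rests on single points at the gas-phase geometries and is set against the gas phase; energies are electronic, at B3LYP-D3(BJ)/def2-SVP, the barrier counted from the complex of the two partners; 0.5 kcal/mol or less counts as about the same. The calculation gives a barrier of 8.5 kcal/mol in the gas phase. With the conductor-like model, acetonitrile raises the barrier by 1.1 kcal/mol; toluene raises it by 0.6 kcal/mol. With SMD, acetonitrile raises the barrier by 0.7 kcal/mol; toluene raises it by 0.5 kcal/mol: the second counts as about the same as in the gas phase. The conductor-like model and SMD lie within 0.5 kcal/mol of each other in the barrier, for each solvent. The charges are IAO charges.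

The labelled atoms are C3 and C7 of the carbon-carbon double bond and C6, N4 and O5 of the nitrile oxide; at them C6-C7 and O5-C3 form, C7-C3 drops to a single bond and C6-N4 drops to a double bond. At the transition state the labelled atoms bear 0.21 e less charge, signs aside, than at the reactant end of the path. Of every 100 steps computed alike whose labelled atoms bear over 0.10 e less charge, signs aside, at the transition state, acetonitrile in the conductor-like model lowers the barrier in 31, leaves it about the same in 36 and raises it in 33: this step is one of the 33 with the higher barrier; in SMD acetonitrile raises this step's barrier.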